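`C[C:5](=[O:2])[N:6](c1ccncc1)[Si:3](C)(C)C>>C/[C:5]([O:2][Si:3](C)(C)C)=[N:6]\c1ccncc1`

`C[C:5](=[O:2])[N:6](C(F)F)[Si:3](C)(C)C>>C/[C:5]([O:2][Si:3](C)(C)C)=[N:6]\C(F)F`

The two reactions shown share their class: either one, taken from left to right as drawn, is a 1,3-shift of a silyl group from nitrogen to oxygen.

The single change between the two structures is the group on N6: a 4-pyridyl ring in the 4-pyridyl member, a difluoromethyl group in the difluoromethyl member. On the left-hand side, each member is an acetyl compound: its carbonyl carbon C5 carries a double bond to O2 and a single bond to N6, and N6 carries the trimethylsilyl group through Si3. The right-hand side holds the same atoms, bonded differently. For both members, the right-hand side has a Si3-O2 bond that the left-hand side lacks, and the Si3-N6 bond is gone. N6-C5 rises to a double bond, and C5-O2 drops to a single bond. The changed group stands on N6 on both sides, directly on an atom whose bonds change. In the 4-pyridyl member it is joined to N6 through a ring carbon, and the ring nitrogen lies across the ring from that carbon. In the difluoromethyl member it is joined through a carbon bearing two fluorines and one hydrogen, and each fluorine stands two bonds from N6.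

A reaction energy is, for both members, the difference between the reactant and the product, each at its lowest located minimum, left-hand side subtracted from right-hand side; the four reaction energies are electronic energies, computed for the gas phase; which member has the lower, that is the more negative, reaction energy is said only for differences above 1.0 kcal/mol; reactants and products keep the structures optimised at B3LYP-D3(BJ)/def2-SVP, at whichever level their energy is computed.

At B3LYP/def2-SVP the 4-pyridyl member shows a reaction energy of -3.1 kcal/mol, the difluoromethyl member one of 1.4 kcal/mol; the difference comes to 4.5 kcal/mol, and the lower value belongs to the 4-pyridyl member.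

For the reaction energy at B3LYP-D3(BJ)/def2-SVP the calculation returns 0.8 kcal/mol for the 4-pyridyl member and 3.5 kcal/mol for the difluoromethyl member; the difference comes to 2.7 kcal/mol, and the lower value belongs to the 4-pyridyl member.

Subtracting the 4-pyridyl member's reaction energy from the difluoromethyl member's gives the energy of a formal exchange: the difluoromethyl member's reaction forwards, the 4-pyridyl member's backwards.

The 4-pyridyl member's reaction energy shifts by +3.9 kcal/mol between B3LYP/def2-SVP and B3LYP-D3(BJ)/def2-SVP; the difluoromethyl member's shifts by +2.1 kcal/mol; the difference was +4.5 kcal/mol and becomes +2.7 kcal/mol: a change of 1.8 kcal/mol.

Within the class (244 counted pairs from 171 reactions), one reaction energy shifts by 1.9 kcal/mol and a pair's difference by 0.2 kcal/mol (median sizes); in eight pairs out of ten the difference changes by 0.5 kcal/mol at most; for the 115 pairs that can be ranked at B3LYP/def2-SVP, the ranking at B3LYP-D3(BJ)/def2-SVP is the same in 104, reversed in none and too close to call in 11; the pairs counted for the class include this pair.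

Looking ahead to the next pair of this class, take the difference at B3LYP-D3(BJ)/def2-SVP to be its value at B3LYP/def2-SVP: within 0.5 kcal/mol of that value eight times out of ten; the ranking is kept in 104 of 115 ranked pairs; single reaction energies are shifted at least twice as much, 1.9 kcal/mol against 0.2 kcal/mol in the median; agreement between the two settings is counted; the accuracy of either level is a separate matter.

This pair's own difference changes by 1.8 kcal/mol between the two settings, outside the rule's 0.5 kcal/mol; the ranking is the same both times: the 4-pyridyl member lies lower at B3LYP/def2-SVP and at B3LYP-D3(BJ)/def2-SVP.

How often such an estimate holds was counted on some computed cases of the class; for further cases it may hold less often.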